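The cyanomethyl member: `CS[C:4](=[S:6])[O:9][CH2:7][CH2:2]CC#N>>CS[C:4]([SH:6])=[O:9].N#CC[CH:2]=[CH2:7]`. The 3-cyanophenyl member: `CS[C:4](=[S:6])[O:9][CH2:7][CH2:2]c1cccc(C#N)c1>>CS[C:4]([SH:6])=[O:9].N#Cc1cccc([CH:2]=[CH2:7])c1`.

The pair shown is made of two reactions of a single class: each time, from left to right as drawn, a Chugaev elimination.

Same in both members: C4 carries a methylthio group, a double bond to S6 and a single bond to O9. O9 is bound to the methylene carbon C7, C7 is bound to C2, and C2 holds H2. Each left-hand side is one such molecule. Each right-hand side is two molecules. One of them is identical in both members: C4 with its methylthio group, S6 now carrying the former H2, and O9 doubly bound to C4. The other is an alkene with C2 and C7 as its double-bonded carbons.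

New on the right-hand side: H2-S6 forms. Gone from the left-hand side: H2-C2 and C7-O9 break. In the drawing, C2-C7 rises to a double bond, O9-C4 rises to a double bond, and C4-S6 drops to a single bond.

The one group that differs sits directly on C2, an atom whose bonds change, on both sides of each reaction. In the cyanomethyl member, C2 holds a methylene carbon, and the cyano group is attached to that carbon. In the 3-cyanophenyl member, C2 holds a benzene ring through one ring carbon. Counting that carbon as position one, the cyano group is attached at ring position three.

The same structures, optimised at B3LYP-D3(BJ)/def2-SVP, are used for both kinds of energy, and the harmonic frequencies come from that level; the level B3LYP-D3(BJ)/def2-SVP and the gas phase are common to the four reaction energies; for both members the reaction energy is taken between the separate, relaxed molecules of the two sides, right-hand side less left-hand side; lower means more negative or less positive, and a lower member is named only where the two differ by more than 1.0 kcal/mol; the zero-point-corrected energy of a molecule is its electronic energy together with what its harmonic vibrations hold at absolute zero.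

Taken in electronic energy, the reaction energy is 16.0 kcal/mol in the cyanomethyl member's case and 13.8 kcal/mol in the 3-cyanophenyl member's: the 3-cyanophenyl member is lower in reaction energy by 2.2 kcal/mol.

The reaction energies in the zero-point-corrected energy are 10.6 kcal/mol (the cyanomethyl member) and 8.6 kcal/mol (the 3-cyanophenyl member): a difference of 2.0 kcal/mol, and the 3-cyanophenyl member lies lower.

The difference, the 3-cyanophenyl member's reaction energy less the cyanomethyl member's, is itself a reaction energy: that of a formal exchange, the 3-cyanophenyl member's reaction run forwards and the cyanomethyl member's run backwards.

On going from electronic energy to the zero-point-corrected energy the reaction energy of the cyanomethyl member shifts by -5.4 kcal/mol, the one of the 3-cyanophenyl member by -5.2 kcal/mol; the difference reads -2.2 kcal/mol in electronic energy and -2.0 kcal/mol in the zero-point-corrected energy and so changes by 0.2 kcal/mol.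

Within the class (124 counted pairs from 141 reactions), a reaction energy shifts by 5.1 kcal/mol in the median, a difference by 0.2 kcal/mol (sizes only); eight in ten differences change by 0.4 kcal/mol at most; 96 pairs can be ranked in electronic energy, and in the zero-point-corrected energy the ranking is unchanged in 94, reversed in none and lost, as too close, in 2; the pairs counted for the class include this pair.

If a pair is a new one of this class, take the difference as it stands in electronic energy and use that value in the zero-point-corrected energy: eight pairs out of ten stay within 0.4 kcal/mol; in 94 of the 96 ranked pairs the lower member stays the same; for a single reaction energy the median shift is 5.1 kcal/mol: at least twice a difference's 0.2 kcal/mol; what is measured is the change of the kind of energy, not the error of the harmonic treatment.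

This pair: a change of 0.2 kcal/mol in the difference, within the 0.4 kcal/mol that covers eight pairs in ten; in electronic energy as in the zero-point-corrected energy, the lower reaction energy belongs to the 3-cyanophenyl member.

How often such an estimate holds was counted on some computed cases of the class; for further cases it may hold less often.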